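`[H]/[N:8]=[C:5]1/[C:2](N)=[C:1](O)C[N:9]1C`

Notes to self on the ring of atoms where the bonds change: at the saddle point the reacting atoms N9, C1, C2 and C5 close a ring of four. Starting structure is `[H]/[N:8]=[C:5]1/[C:2](N)=[C:1](O)C[N:9]1C`, a five-membered ring in which N9 carries a methyl group and is bonded to C5, and C5 holds the exocyclic imine nitrogen N8. C2 bears the amino group, C1 the hydroxyl group, and a methylene links C1 back to N9.

What has to happen, read off the drawings: N9-C5 breaks, so the five-membered ring opens. N9-C1 forms, and with the methylene still bridging these two atoms the product has a three-membered ring of N9, the methylene carbon and C1. C1-C2 drops to a single bond. C5-C2 rises to a double bond. That leaves C5 with double bonds drawn to both C2 and N8 in the product `C[N:9]1C[C:1]1(O)[C:2](N)=[C:5]=[NH:8]`, and C1 with four single bonds, the hydroxyl group still on it.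

Questions to keep in mind. How high is the climb to this four-atom arrangement? Where does the product end lie against the reactant end? And how much does each number move when the saddle point and the minima on both sides are kept as optimised and only the level of the energy is changed?

Convention for everything below: the level is B3LYP-D3(BJ)/def2-SVP in the gas phase and the energies are given in electronic energy, unless something else is named; a barrier is counted from the minimum at the reactant end of the path.

At the geometry's own level the calculation gives an 84.6 kcal/mol barrier in electronic energy above the minimum at the reactant end of the path at B3LYP-D3(BJ)/def2-SVP in the gas phase. For the other end of the path it gives a 53.9 kcal/mol reaction energy in electronic energy between the minima at the two ends of the path at B3LYP-D3(BJ)/def2-SVP in the gas phase.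

Now the single points, one level after the other. The next level in line gives an 88.8 kcal/mol barrier in electronic energy above the minimum at the reactant end of the path at M06-2X/def2-TZVP//B3LYP-D3(BJ)/def2-SVP in the gas phase. As for the shift, going from B3LYP-D3(BJ)/def2-SVP to M06-2X/def2-TZVP//B3LYP-D3(BJ)/def2-SVP, in electronic energy in the gas phase, raises the barrier, counted from the minimum at the reactant end of the path, by 4.1 kcal/mol. Between the two ends the calculation here gives a 49.6 kcal/mol reaction energy in electronic energy between the minima at the two ends of the path at M06-2X/def2-TZVP//B3LYP-D3(BJ)/def2-SVP in the gas phase.

The third level gives an 87.6 kcal/mol barrier in electronic energy above the minimum at the reactant end of the path at ωB97M-V/def2-TZVP//B3LYP-D3(BJ)/def2-SVP in the gas phase. Between the two ends it gives a 51.6 kcal/mol reaction energy in electronic energy between the minima at the two ends of the path at ωB97M-V/def2-TZVP//B3LYP-D3(BJ)/def2-SVP in the gas phase. As for the shift in the barrier, going from B3LYP-D3(BJ)/def2-SVP to ωB97M-V/def2-TZVP//B3LYP-D3(BJ)/def2-SVP, in electronic energy in the gas phase, raises the barrier, counted from the minimum at the reactant end of the path, by 3.0 kcal/mol.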